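`CO[C:7](=[O:9])[N-:1][N+:3]#[C:8]c1ccc(C(F)(F)F)cc1`

Notes to self on the oxadiazole closure, to reread later.

One bond has to be made, C8-O9, and the drawing marks none as broken outright. Drawn out: `CO[C:7](=[O:9])[N-:1][N+:3]#[C:8]c1ccc(C(F)(F)F)cc1>>CO[c:7]1[o:9][c:8](-c2ccc(C(F)(F)F)cc2)[n:3][n:1]1`. The step drawn here, read from left to right, is a ring closure of an N-acyl nitrile imine to a 1,3,4-oxadiazole. The ring closes through the carbonyl oxygen of the alkoxycarbonyl group on nitrogen, not through that group's alkoxy oxygen.

Reading the left side atom by atom: C7 carries the methoxy group, holds a double bond to O9 and is joined to N1. N1 has the formal negative charge and is joined to N3. N3 has the formal positive charge and a triple bond to C8, and C8 bears the aryl ring with the trifluoromethyl group para to it. So the chain runs C7, N1, N3, C8, with O9 on C7, and a bond from O9 to C8 closes a ring. The ring in the drawn product has five members. The right side has no formal charges. The methoxy group stays on C7, the aryl ring stays on C8, and the two nitrogens stay joined to each other in both drawings. The drawings also differ elsewhere: C7-O9 drops to a single bond, N1-C7 rises to a double bond, and C8-N3 goes from a triple bond to a double bond.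

Convention for these notes: energies are given in electronic energy at B3LYP-D3(BJ)/def2-SVP in the gas phase, unless something else is named, and a barrier is counted from the minimum at the reactant end of the path. Likewise, by bond order is meant the Wiberg bond order in the IAO basis, by charge the IAO charge.

The bond to look at is C8-O9: 1% of the way along the stretch of the path in which the bonds change the electronic energy at B3LYP-D3(BJ)/def2-SVP in the gas phase lies 6.8 kcal/mol above the minimum at the reactant end of the path; C8-O9 measures 2.53 Å (bond order 0.09).

Where does the transition state lie? 33% of the stretch of the path in which the bonds change lies before the transition state.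

How high is the climb there? The path has an 8.8 kcal/mol barrier above the minimum at the reactant end of the path, in electronic energy at B3LYP-D3(BJ)/def2-SVP in the gas phase. Beside it stands a 6.9 kcal/mol barrier above the minimum at the reactant end of the path, in electronic energy at ωB97M-V/def2-TZVP//B3LYP-D3(BJ)/def2-SVP in the gas phase.

How far has the bond change come by then? Judged by how far the bond change has come at the transition state, 19% (under 40% early, over 60% late), the transition state is early; the per cent of the stretch says where it lies on the way, which is another measure.

Where along the stretch does C8-O9 reach the middle of its change? C8-O9 reaches half of its change at 61% of the stretch of the path in which the bonds change.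

The path has a single stage.

Back to C8 and O9: 76% of the way along the stretch of the path in which the bonds change the electronic energy at B3LYP-D3(BJ)/def2-SVP in the gas phase lies 3.0 kcal/mol below the minimum at the reactant end of the path; C8-O9 measures 1.72 Å (bond order 0.73).

The path goes on beyond the point at 76% of that stretch: the energy there is still 22.2 kcal/mol above the minimum at the product end of the path. For the whole step the calculation gives a -25.2 kcal/mol reaction energy between the minima at the two ends of the path, in electronic energy at B3LYP-D3(BJ)/def2-SVP in the gas phase. B3LYP-D3(BJ)/def2-SVP puts this step's reaction energy too high: on the same geometries ωB97M-V/def2-TZVP gives -34.4 kcal/mol.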